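`C[S:3]Cc1ccoc1.C1CC1[CH2:8][Cl:6]`

Let us begin with what the board shows. S3 carries a methyl group on one side and on the other a methylene group that leads to a furan ring. C8 is a methylene carbon with Cl6 on one side and a cyclopropane ring on the other. The furan is a ring of five atoms with one oxygen, and the cyclopropane is a ring of three carbons. Here is the whole step as we draw it: `C[S:3]Cc1ccoc1.C1CC1[CH2:8][Cl:6]>>C[S@@+:3](Cc1ccoc1)[CH2:8]C1CC1.[Cl-:6]`. Reading across the arrow, S3-C8 forms and C8-Cl6 breaks. S3 is neutral on the left and bears a formal positive charge on the right, and Cl6 stands alone on the right as chloride. The step drawn here, read from left to right, is a bimolecular alkylation of a sulfide by an alkyl halide to a sulfonium salt.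

What would we say from the structures alone? One would expect a single transition state with no intermediate, so the path should run in one stage. The forecaster judged the sulfur a moderate nucleophile and the chloride a reasonable but not excellent leaving group. It reasoned that two neutral partners of this kind would face the barrier of an ordinary displacement. The forecaster expected the transition state to sit at the centre of the path. It argued that C8-Cl6 would change before S3-C8, since the nucleophile would be only moderate and the ions would need the medium to stabilise them.

Now we walk the path with the calculation in hand. For all that comes next, the level is B3LYP-D3(BJ)/ma-def2-SVP (with p functions on hydrogen) in a conductor-like polarizable continuum model of acetonitrile and the energies are given in electronic energy, unless something else is named; a barrier is counted from the complex of the two partners; the geometries were optimised in that medium too. Bond orders are Wiberg bond orders in the IAO basis.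

Where does the transition state lie? The transition state lies at 46% of the stretch of the path in which the bonds change. Let us look at S3-C8 and C8-Cl6 at that point: 46% into the stretch of the path in which the bonds change, the electronic energy at B3LYP-D3(BJ)/ma-def2-SVP (with p functions on hydrogen) in a conductor-like polarizable continuum model of acetonitrile stands at 13.8 kcal/mol above the complex of the two partners; S3-C8 is 2.64 Å long (bond order 0.29), C8-Cl6 is 2.52 Å long (0.34). C8-Cl6 is further along than S3-C8 at the transition state. For the placing of the saddle, the blind forecast that the transition state would be central holds: the two forming and breaking bonds have made 48% of their change in bond order at the transition state, on average: by that measure (under 40% early, over 60% late) it is central; where it lies on the way, in per cent of the stretch, is another measure.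

How high is the climb? The calculation puts it at a 22.8 kcal/mol barrier in electronic energy above the complex of the two partners at ωB97M-V/def2-TZVP//B3LYP-D3(BJ)/ma-def2-SVP (with p functions on hydrogen) in a conductor-like polarizable continuum model of acetonitrile. The path's own barrier comes to a 13.8 kcal/mol barrier in electronic energy above the complex of the two partners at B3LYP-D3(BJ)/ma-def2-SVP (with p functions on hydrogen) in a conductor-like polarizable continuum model of acetonitrile. The blind forecast of 24.0 kcal/mol for the barrier in electronic energy above the complex of the two partners at B3LYP-D3(BJ)/ma-def2-SVP (with p functions on hydrogen) in a conductor-like polarizable continuum model of acetonitrile was 10.2 kcal/mol too high.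

Do C8-Cl6 and S3-C8 change one after the other? The blind forecast that C8-Cl6 would change before S3-C8 along the path has the numbers leaning in its favour: they put C8-Cl6 ahead, though not by enough on every measure for a firm call. On the shape of the whole path, the forecast that the path would run in one stage holds: along the path the bonds change in one stage.

Now to S3-C8 and C8-Cl6 again: 96% into the stretch of the path in which the bonds change, the electronic energy at B3LYP-D3(BJ)/ma-def2-SVP (with p functions on hydrogen) in a conductor-like polarizable continuum model of acetonitrile stands at 1.4 kcal/mol above the complex of the two partners; S3-C8 is 2.03 Å long (bond order 0.84), C8-Cl6 is 3.06 Å long (0.03). The point at 96% of that stretch is not the path's end: its energy stands 10.6 kcal/mol above the minimum at the product end of the path. The whole step has a reaction energy of -9.2 kcal/mol in electronic energy between the minima at the two ends of the path at B3LYP-D3(BJ)/ma-def2-SVP (with p functions on hydrogen) in a conductor-like polarizable continuum model of acetonitrile.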